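The reaction as drawn is `CC(C)/[CH:3]=[S+:7]/[O-:4].Fc1ccc([C:2]#[CH:5])cc1>>CC(C)[C@H:3]1[S:7][O:4][C:2](c2ccc(F)cc2)=[CH:5]1`. On the left, C3 carries an isopropyl group and one hydrogen and is doubly bonded to S7, which bears the formal positive charge; O4, bonded to S7, bears the formal negative charge. In the second molecule the triple bond joins C2, which carries a phenyl ring with fluorine in the para position, to C5, a terminal carbon with one hydrogen. The step drawn here, read from left to right, is a 1,3-dipolar cycloaddition of a sulfine (a thiocarbonyl oxide) to an alkyne. Two bonds form, C3-C5 and O4-C2, so the aryl-bearing carbon ends up bonded to oxygen and the terminal carbon ends up bonded to the carbon with the isopropyl group. C3-S7 drops to a single bond, and C5-C2 is drawn as a double bond in the product. C3, S7, O4, C2 and C5 make up a five-membered ring in which sulfur and oxygen are neighbours. At the saddle point the reacting atoms form a ring of five atoms. How high is the barrier on the way to this product, what energy lies between the two sides, and how far do these numbers differ from one level to another?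

The saddle point and the minima on both sides were optimised at B3LYP-D3(BJ)/def2-SVP; each other level named below is a single point on those structures. What follows is electronic energy at B3LYP-D3(BJ)/def2-SVP in the gas phase wherever nothing else is named, with each barrier counted from the separated molecules. For this step the calculation finds a barrier of 9.3 kcal/mol in electronic energy above the separated molecules at B3LYP-D3(BJ)/def2-SVP in the gas phase. Between the two sides stands a reaction energy of -67.1 kcal/mol in electronic energy between the separate, relaxed molecules of the two sides at B3LYP-D3(BJ)/def2-SVP in the gas phase.

The next level keeps the functional and replaces the basis set. What does it give for the same two quantities? Its single points yield a barrier of 16.8 kcal/mol in electronic energy above the separated molecules at B3LYP-D3(BJ)/def2-TZVP//B3LYP-D3(BJ)/def2-SVP in the gas phase. For the two sides they yield a reaction energy of -47.3 kcal/mol in electronic energy between the separate, relaxed molecules of the two sides at B3LYP-D3(BJ)/def2-TZVP//B3LYP-D3(BJ)/def2-SVP in the gas phase. Set against the level of the geometry, going from B3LYP-D3(BJ)/def2-SVP to B3LYP-D3(BJ)/def2-TZVP//B3LYP-D3(BJ)/def2-SVP, in electronic energy in the gas phase, raises the barrier, counted from the separated molecules, by 7.5 kcal/mol.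

The remaining level replaces both the functional and the basis set. On the same structures the step comes out with a barrier of 13.7 kcal/mol in electronic energy above the separated molecules at M06-2X/6-31G(d)//B3LYP-D3(BJ)/def2-SVP in the gas phase. The two sides stand at a reaction energy of -70.5 kcal/mol in electronic energy between the separate, relaxed molecules of the two sides at M06-2X/6-31G(d)//B3LYP-D3(BJ)/def2-SVP in the gas phase. Set once more against the level of the geometry, going from B3LYP-D3(BJ)/def2-SVP to M06-2X/6-31G(d)//B3LYP-D3(BJ)/def2-SVP, in electronic energy in the gas phase, raises the barrier, counted from the separated molecules, by 4.4 kcal/mol.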